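Shown `C[C:1](=[O:7])[C@H:5](c1cccnc1)[SiH:3](C)C>>C/[C:1]([O:7][SiH:3](C)C)=[CH:5]/c1cccnc1`, the forecaster reasoned that the silicon on C5 would swing over to the carbonyl oxygen O7. As drawn, from left to right, this step is a 1,3-shift of a silyl group from carbon to oxygen.

Before any estimate, what does the drawing itself settle? On the left, C5 carries a hydrogen, the pyridine ring and the silyl group, while C1 carries a methyl group and the carbonyl oxygen. Si3 bears a hydrogen and two methyl groups. Si3-C5 breaks and Si3-O7 forms; C1-O7 drops to a single bond and C5-C1 rises to a double bond. The drawing stops there. It names no energy and no distance, and both of these have to be argued for.

The forecaster pictured silicon bound to C5 and O7 at once, in a cyclic arrangement. It reasoned that the silicon-oxygen bond would be much stronger than the silicon-carbon bond. It also argued that negative charge would build on C5 as silicon left, and that the pyridine ring should spread that charge and ease the climb. Against this, the forecaster thought that the cyclic arrangement and the bending of the silyl group over the carbonyl would cost energy.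

What of the geometry? The forecaster reasoned that Si3-C5 should be stretched beyond its normal length. It expected Si3-O7 to be longer than a normal single bond but clearly bonding. The two partial bonds were expected to be about equally developed. The forecaster argued that the energy released should pull the saddle point toward the reactant side, and that the cyclic geometry should pull it back. It concluded that the transition state should stand in the centre.

Each of these claims can now be put to the test, and any energy needs a stated footing: barriers are counted from the minimum at the reactant end of the path; unless something else is named they are given in electronic energy, in the gas phase, at ωB97M-V/def2-TZVP//B3LYP-D3(BJ)/def2-SVP.

Where do the two ends of the path lie relative to each other? The calculation finds a -12.7 kcal/mol reaction energy in electronic energy between the minima at the two ends of the path at ωB97M-V/def2-TZVP//B3LYP-D3(BJ)/def2-SVP in the gas phase.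

That figure leaves the real question open: how high is the pass between the two ends? The computed answer is a 31.2 kcal/mol barrier in electronic energy above the minimum at the reactant end of the path at ωB97M-V/def2-TZVP//B3LYP-D3(BJ)/def2-SVP in the gas phase. The blind forecast of 24.0 kcal/mol for the barrier in electronic energy above the minimum at the reactant end of the path at ωB97M-V/def2-TZVP//B3LYP-D3(BJ)/def2-SVP in the gas phase was 7.2 kcal/mol too low.

Next comes the saddle point, one bond at a time, and each distance needs its reference. The bond that breaks begins with Si3-C5 measuring 1.94 Å at the reactant end of the path, and the optimised saddle structure has Si3-C5 measuring 2.35 Å at the transition state. The forecast of 2.25 Å for Si3-C5 was 0.10 Å too short, which counts as a hit.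

The oxygen side needs the same care. The path ends with Si3-O7 measuring 1.70 Å at the product end of the path, and its saddle point has Si3-O7 measuring 2.01 Å at the transition state. The forecast of 1.95 Å for Si3-O7 was 0.06 Å too short, which counts as a hit.

Distances are one measure, and a second measure needs a definition: the bond orders are of Wiberg's kind, in the IAO basis and the charges are IAO charges, at B3LYP-D3(BJ)/def2-SVP. What do the four bonds carry at the saddle point? The two bonds to silicon show a bond order of 0.38 for Si3-O7 at the transition state and a bond order of 0.33 for Si3-C5. The two bonds at C1 show a bond order of 1.28 for C5-C1 and a bond order of 1.41 for C1-O7.

How far has each bond to silicon come? Si3-O7 has covered 49% of the way to its product bond order, and Si3-C5 has covered 58% of the way to its product bond order. On average the two forming and breaking bonds stand at 54% of their change in bond order, with a synchronicity of 0.92 at the transition state. The blind forecast that the transition state would be central holds: the saddle point is central.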